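The forecaster could see the two drawn reactants, the two drawn products, the list of bonds that change, and the method to be used. It could see no energy, no distance and no geometry of the saddle point. The reaction is `C[CH:4]=[CH2:7].C[N:1]([NH2:9])[CH3:3]>>C[CH:4]([CH3:7])[CH3:3].[H]/[N:9]=[N:1]/C`. On one side stand propene, `C=CC`, and the hydrazine `CN(C)N`. On the other side stand isobutane, `CC(C)C`, and the diazene `[H]/N=N/C`.

The drawings alone say this much. C3 is a methyl carbon on N1, and H9 sits on N9, the neighbouring nitrogen. C4 is the inner carbon of the alkene and C7 its methylene end. Between reactants and products C7-H9 forms and C4-C3 forms, while H9-N9 breaks and C3-N1 breaks. N1-N9 rises to a double bond and C4-C7 drops to a single bond. The six atoms N1, N9, H9, C7, C4 and C3 make up one ring at the transition state.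

The forecaster reasoned that the price of this step would lie in handing over a methyl group. It thought that a hydrogen atom should be cheap to hand over in such a ring, since it has no directional orbital to turn round. A saturated carbon, it argued, would have to take up a roughly trigonal shape with partial bonds to both N1 and C4. The forecaster judged that this front-side handover inside a small ring would be poorly aligned. It therefore expected a barrier above that of an ordinary ene-type hydrogen shift. For the new carbon-carbon bond the forecaster expected a long contact, since the carbon would be only partly bonded on both sides. For the new bond to hydrogen it expected a closer approach, since it pictured the hydrogen handover as ahead of the carbon one. With the heavy-atom handover pictured as roughly at its middle, the forecaster guessed a central transition state.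

Now the geometry of the saddle point itself. The calculation gives C7-H9 at 1.46 Å and C4-C3 at 2.30 Å and H9-N9 at 1.18 Å and C3-N1 at 2.33 Å at the transition state. A word on terms: by bond order is meant the Wiberg bond order in the IAO basis, by charge the IAO charge, at B3LYP-D3(BJ)/def2-SVP on the data set's geometries. For the two new bonds, the bond order of C7-H9 at the transition state, 0.32, is smaller than that of C4-C3, 0.47. For the two bonds that go, the bond order of H9-N9 at the transition state, 0.58, is larger than that of C3-N1, 0.36. On how far each of the carbon bonds has come: C3-N1 stands at 65% of its change in bond order at the transition state, and C4-C3 stands at 47% of its change in bond order. On the two bonds to hydrogen: H9-N9 stands at 37% of its change in bond order, and C7-H9 stands at 33% of its change in bond order. By this measure the hydrogen handover lags behind the carbon one, so the forecaster's guess that it would be ahead does not hold. Over the whole ring, the four forming and breaking bonds have made 46% of their change in bond order on average, and the calculation gives a synchronicity of 0.85 at the transition state. The migrating methyl carbon carries a charge of -0.48 e on C3 at the transition state, and the hydrogen carries a charge of 0.20 e on H9.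

What does the step cost? For the energies, the level is B3LYP-D3/TZVP in the gas phase and the energies are given in electronic energy, unless something else is named; a barrier is counted from the separate reactants, each as the data set optimised it on its own. Bond orders and charges are ours, at B3LYP-D3(BJ)/def2-SVP on the geometries of the RGD1 data set; the energies are that set's own, at B3LYP-D3/TZVP; the set assigned the saddle point to this reaction with a trained classifier, and it reports no path followed from it at a DFT level. The calculation gives a 79.1 kcal/mol barrier in electronic energy at B3LYP-D3/TZVP in the gas phase (above the separate reactants, each as the data set optimised it on its own). Between the two sides it gives a -8.3 kcal/mol reaction energy in electronic energy at B3LYP-D3/TZVP in the gas phase (between the molecules of the two sides, each as the data set optimised it on its own). For the way back it gives a reverse barrier of 87.4 kcal/mol in electronic energy at B3LYP-D3/TZVP in the gas phase (above the separate products, each as the data set optimised it on its own).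

That leaves the verdicts, item by item. On the height of the climb: the blind forecast of 56.0 kcal/mol for the barrier in electronic energy at B3LYP-D3/TZVP in the gas phase (above the separate reactants, each as the data set optimised it on its own) lies 23.1 kcal/mol under the calculated value. On the new bond to hydrogen: the blind forecast of 1.45 Å for C7-H9 at the transition state is 0.01 Å shorter than the calculated value and counts as a hit. On the new carbon-carbon bond: the forecast of 2.15 Å for C4-C3 is 0.15 Å shorter than the calculated value and counts as a hit. On the look of the saddle point: the blind forecast that the transition state would be central holds: the saddle point is central.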